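In `O=[C:5]=[C:8](Cl)Cl.COCC[C:2]#[CH:7]>>COCC[C:2]1=[CH:7][C:8](Cl)(Cl)[C:5]1=O`, two chlorine atoms sit on C8 and a doubly bonded oxygen sits on C5, while C7 carries a hydrogen and C2 carries the methoxyethyl chain. As drawn, from left to right, this step is a [2+2] cycloaddition of a ketene with an alkyne to a cyclobutenone. Partner A is `O=[C:5]=[C:8](Cl)Cl`, which bears C5 and C8, and partner B is `[CH:7]#[C:2]CCOC`, which bears C2 and C7.

The product `COCC[C:2]1=[CH:7][C:8](Cl)(Cl)[C:5]1=O` holds a ring of four carbon atoms. The drawing pairs C7 with C8 and C2 with C5. C8-C7 and C5-C2 are the new bonds, C8-C5 drops to a single bond, and C2-C7 drops to a double bond. Do the two new bonds come on in equal measure at the saddle point, or is one of them further along?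

The optimised saddle point has lengths of 2.75 Å for C8-C7 and 1.71 Å for C5-C2 at the transition state. Distances alone leave the progress of each bond open, and for that measure the charges are IAO charges and the bond orders are of Wiberg's kind, in the IAO basis, at B3LYP-D3(BJ)/def2-SVP. The same structure carries a bond order of 0.16 for C8-C7 at the transition state and a bond order of 0.56 for C5-C2. At the transition state, C5-C2 is further along than C8-C7, and the two forming bonds have made 36% of their change in bond order on average at the transition state. The saddle point is early.

Which partner gives electrons on the way to this point? Partner B has given up 0.26 e of charge at the transition state, and partner A has taken up 0.26 e of charge at the transition state. Among the frontier orbitals, the gap from the HOMO of partner B to the LUMO of partner A at B3LYP-D3(BJ)/def2-SVP, 4.4 eV, is smaller than the gap from the HOMO of partner A to the LUMO of partner B at B3LYP-D3(BJ)/def2-SVP, 7.4 eV. Where does the change show up on the reacting carbons? C7 starts with a charge of -0.23 e on C7 at the reactant end of the path and then stands at a charge of -0.10 e on C7 at the transition state. On the other side, C5 starts with a charge of 0.42 e on C5 at the reactant end of the path and then stands at a charge of 0.31 e on C5 at the transition state.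

Energies come next, and unless something else is named, an energy here is a free energy (low modes after Grimme, 1 M) at ωB97M-V/def2-TZVP on geometries from B3LYP-D3(BJ)/def2-SVP in the gas phase and a barrier is counted from the separated molecules. What does it cost to bend each partner into shape? The electronic distortion energy of partner B at B3LYP-D3(BJ)/def2-SVP in the gas phase, 9.2 kcal/mol, is smaller than that of partner A, 29.5 kcal/mol. Against that cost stands an electronic interaction energy of -27.5 kcal/mol between the two distorted partners at the transition state at B3LYP-D3(BJ)/def2-SVP in the gas phase.

How high is the climb from the separated molecules? The calculation gives a 31.8 kcal/mol barrier above the separated molecules, in free energy (low modes after Grimme, 1 M) at ωB97M-V/def2-TZVP//B3LYP-D3(BJ)/def2-SVP in the gas phase. And where does the step end? It closes the ring with a reaction energy that comes to -40.7 kcal/mol between the separate, relaxed molecules of the two sides, in free energy (low modes after Grimme, 1 M) at ωB97M-V/def2-TZVP//B3LYP-D3(BJ)/def2-SVP in the gas phase.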